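The forecaster pictured a three-atom unit meeting a two-atom unit. The step as drawn is `C[C:8](C)=[S+:4][O-:6].FC(F)[C:5]#[CH:2]>>C[C:8]1(C)[S:4][O:6][C:5](C(F)F)=[CH:2]1`. As drawn, from left to right, this step is a 1,3-dipolar cycloaddition of a sulfine (a thiocarbonyl oxide) to an alkyne. Partner A is `C[C:8](C)=[S+:4][O-:6]`, which bears S4, O6 and C8, and partner B is `[CH:2]#[C:5]C(F)F`, which bears C2 and C5.

What can be read from the drawing alone? Partner A has C8 doubly bonded to a positively charged sulfur, S4, and the negative charge stands on O6. Two methyl groups sit on C8. Partner B has a triple bond between the terminal carbon C2 and C5, which bears the difluoromethyl group. The bonds C8-C2 and O6-C5 form, C8-S4 drops to a single bond, and a five-membered ring closes. C2-C5 is drawn as a double bond in that ring.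

What has to be known beyond the drawing? There are three things: the length of each forming bond at the transition state, the place of that transition state on the path, and the height of the barrier.

The forecaster reasoned that the difluoromethyl group would make C2 the more electrophilic end of the triple bond. It reasoned that C8 should be the more nucleophilic end of the dipole. It also expected the two methyl groups on C8 to push back against a short C8-C2 distance. The forecaster concluded that O6-C5 would be a little longer than C8-C2 at the transition state. The forecaster pictured the triple bond only partly bent and concluded that the transition state would sit in the middle of the path. The forecaster argued that an alkyne should be a stiffer and less willing partner than an alkene. The forecaster expected the cost to come mainly from distorting the linear alkyne and bending the sulfine. It thought the difluoromethyl group should help a little by lowering the acceptor orbital of the alkyne.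

That is the reasoning from the drawing, so the sceptic's first demand is a real saddle point. The optimised structure has a single imaginary frequency of 445i cm-1. The path runs in one stage. What moves in that mode? Of the stretching of the two forming bonds in the imaginary mode, C8-C2 makes up 60%, and of the stretching of the two forming bonds in the imaginary mode, O6-C5 makes up 40%.

How long is C8-C2 at the saddle point? The optimised geometry gives a C8-C2 distance of 2.20 Å at the transition state. The forecast of 2.20 Å for C8-C2 is exactly the calculated value and counts as a hit.

And the other new contact? Here the calculation has an O6-C5 distance of 2.15 Å. The forecast of 2.32 Å for O6-C5 is 0.17 Å longer than the calculated value. For scale, the path ends with a C8-C2 distance of 1.51 Å at the product end of the path and an O6-C5 distance of 1.35 Å.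

Distances alone leave open how much bonding exists at the saddle point, and that needs its own measure. The charges are IAO charges and the bond orders are of Wiberg's kind, in the IAO basis, at B3LYP-D3(BJ)/def2-SVP. The two forming bonds show a C8-C2 bond order of 0.35 at the transition state and an O6-C5 bond order of 0.28. The other three changing bonds show a C8-S4 bond order of 1.29, a C2-C5 bond order of 2.49 and an S4-O6 bond order of 1.15.

How far is that along the way? C8-C2 stands at 35% of its change in bond order, and O6-C5 stands at 26% of its change in bond order. The step has a synchronicity of 0.86 at the transition state. The two forming bonds have made 30% of their change in bond order on average at the transition state. The blind forecast that the transition state would be central does not hold: this is an early transition state.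

The energies remain to be asked about. Energies are given in enthalpy at B3LYP-D3(BJ)/def2-TZVP//B3LYP-D3(BJ)/def2-SVP in the gas phase, unless something else is named, and a barrier is counted from the complex of the two partners. Where does the path end? The two minima are separated by a reaction energy in enthalpy between the minima at the two ends of the path at B3LYP-D3(BJ)/def2-TZVP//B3LYP-D3(BJ)/def2-SVP in the gas phase that comes to -36.6 kcal/mol.

Which pair of frontier orbitals stands closer? Partner A has the HOMO of partner A at -6.4 eV at B3LYP-D3(BJ)/def2-SVP and the LUMO of partner A at -1.8 eV at B3LYP-D3(BJ)/def2-SVP. Partner B has the HOMO of partner B at -8.5 eV at B3LYP-D3(BJ)/def2-SVP and the LUMO of partner B at -0.1 eV at B3LYP-D3(BJ)/def2-SVP. The gap from the HOMO of partner B to the LUMO of partner A at B3LYP-D3(BJ)/def2-SVP, 6.7 eV, is larger than the gap from the HOMO of partner A to the LUMO of partner B at B3LYP-D3(BJ)/def2-SVP, 6.3 eV.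

What does deforming each partner cost, and what comes back from their contact? The electronic distortion energy of partner B at B3LYP-D3(BJ)/def2-SVP in the gas phase, 9.5 kcal/mol, is smaller than that of partner A, 15.7 kcal/mol. The 15.7 kcal/mol of electronic energy to distort partner A, the 9.5 kcal/mol of electronic energy to distort partner B and the electronic interaction energy of -13.6 kcal/mol between them add up to the barrier of 11.6 kcal/mol in electronic energy above the separated molecules at B3LYP-D3(BJ)/def2-SVP in the gas phase.

One question remains: how high is the climb from the complex? The saddle point stands at a barrier in enthalpy above the complex of the two partners at B3LYP-D3(BJ)/def2-TZVP//B3LYP-D3(BJ)/def2-SVP in the gas phase that comes to 24.5 kcal/mol. The blind forecast of 22.0 kcal/mol for the barrier in enthalpy above the complex of the two partners at B3LYP-D3(BJ)/def2-TZVP//B3LYP-D3(BJ)/def2-SVP in the gas phase lies 2.5 kcal/mol under the calculated value.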